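`C[CH:7]=[O:3].C[C:6](C)([O:5]O)[CH3:8]`

Question: what does replacing the hydrogen on C6 of the hydroperoxide by a methyl group do to the barrier of peroxy transfer to acetaldehyde, and to the transition state?

Start from the structures as drawn. The aldehyde `CC=O` is common to the two reactions. Its partner is `CC(C)(C)OO` in the methyl member and `CC(C)OO` in the hydrogen member. With labels, the methyl member reads `C[CH:7]=[O:3].C[C:6](C)([O:5]O)[CH3:8]>>C[C:6](C)=[CH2:8].C[CH:7]([OH:3])[O:5]O`. C6 bears the peroxy oxygen O5 and is joined to C8, a methyl carbon that carries H8. Across the gap stand the carbonyl atoms C7 and O3. O5-C7 forms and H8-O3 forms. C8-H8 breaks and C6-O5 breaks. C7-O3 drops to a single bond, and C6-C8 rises to a double bond. The reacting atoms form a ring of six atoms at the transition state. The varied group sits directly on C6, an atom that gives up its bond to oxygen.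

From the structures the forecaster expected C6 to carry partial positive character while its bond to oxygen stretches. It reasoned that a further alkyl group on that carbon would stabilise this charge by donation. It reasoned as well that the emerging alkene would be the more substituted one and would gain from that. The forecaster concluded that the methyl member would have the lower barrier.

For the energies, the level is ωB97M-V/def2-TZVP//B3LYP-D3(BJ)/def2-SVP in the gas phase and the energies are given in electronic energy, unless something else is named; a barrier is counted from the complex of the two partners. On the order of the two barriers, the blind forecast that the methyl member would have the lower barrier holds: the barrier in electronic energy above the complex of the two partners at ωB97M-V/def2-TZVP//B3LYP-D3(BJ)/def2-SVP in the gas phase for the methyl member, 54.4 kcal/mol, is lower than that for the hydrogen member, 56.4 kcal/mol. The blind forecast of 3.0 kcal/mol for the gap by which the methyl member would lie below the other, both barriers taken in electronic energy above the complex of the two partners at ωB97M-V/def2-TZVP//B3LYP-D3(BJ)/def2-SVP in the gas phase, came out 1.0 kcal/mol too large, which counts as a hit. From one member to the other, the barrier in electronic energy above the complex of the two partners at ωB97M-V/def2-TZVP//B3LYP-D3(BJ)/def2-SVP in the gas phase of the methyl member lies 2.0 kcal/mol below that of the hydrogen member.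

Now the transition states; by bond order is meant the Wiberg bond order in the IAO basis, by charge the IAO charge, at B3LYP-D3(BJ)/def2-SVP. The change was made on C6, and the bond to ask about at the outset is C6-O5. In the computed structures, at the transition state of the methyl member, C6-O5 is further along than C8-H8, and at the transition state of the methyl member, C6-O5 is further along than H8-O3. Turning to the hydrogen member, C6-O5 is further along than C8-H8 at the transition state of the hydrogen member, and C6-O5 is further along than H8-O3 at the transition state of the hydrogen member. The new bond to the carbonyl carbon comes next: O5-C7 is further along than C8-H8 at the transition state of the methyl member, and at the transition state of the hydrogen member, C8-H8 is less advanced than O5-C7. On how evenly the bonds change, the synchronicity at the transition state of the hydrogen member, 0.84, is larger than that at the transition state of the methyl member, 0.78. As to the place along the path, the transition state is central in both members.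

The charges on the two atoms of the breaking bond are set side by side. For the carbon, the charge on C6 at the transition state of the methyl member, 0.26 e, is more positive than that at the transition state of the hydrogen member, 0.11 e. For the oxygen, the charge on O5 at the transition state of the hydrogen member, -0.21 e, is more positive than that at the transition state of the methyl member, -0.24 e. Elsewhere in the ring, the two members are about the same in the mean share of their change in bond order that the four forming and breaking bonds have made, the charge on C7, the charge on O3, the charge on H8 and the charge on C8, all at the transition state.

It remains to say where the step ends: the reaction energy in electronic energy between the minima at the two ends of the path at ωB97M-V/def2-TZVP//B3LYP-D3(BJ)/def2-SVP in the gas phase for the methyl member, 8.9 kcal/mol, is lower than that for the hydrogen member, 10.2 kcal/mol.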